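`C/[CH:5]=[CH:3]/[CH:2]=[CH:7]/Cl.c1coc([CH:4]=[O:9])n1`

The ring to watch at the saddle point has six atoms, C5, C3, C2, C7, C4 and O9, and they come from this reaction: `C/[CH:5]=[CH:3]/[CH:2]=[CH:7]/Cl.c1coc([CH:4]=[O:9])n1>>C[C@H:5]1[CH:3]=[CH:2][C@@H:7](Cl)[C@@H:4](c2ncco2)[O:9]1`. That saddle point is the endo one. As drawn, from left to right, this step is a hetero-Diels-Alder reaction of a diene with a heterodienophile.

Reading the drawing the way I read any scheme, the chain carries a methyl group on C5 and a chlorine on C7, and the aldehyde carbon C4 bears a five-membered ring with one oxygen and one nitrogen in it. Two bonds form, C7-C4 and C5-O9. C4-O9 drops to a single bond. C3-C5 and C7-C2 each drop to a single bond, and C2-C3 rises to a double bond. The product is a six-membered ring holding O9, with the methyl group on C5, the chlorine on C7 and the five-membered ring on C4.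

Anyone planning with this step wants a number for the barrier. How high is it? And how far do the barrier and the reaction energy differ from one level to the next?

The saddle point and the minima on both sides were optimised at B3LYP-D3(BJ)/def2-SVP, and every other level named below is a single point on those structures. For the numbers that come, here the level is B3LYP-D3(BJ)/def2-SVP in the gas phase, energies are told in electronic energy and a barrier is measured from the separated molecules, save where something else is named. The optimised structures give a barrier of 15.8 kcal/mol at B3LYP-D3(BJ)/def2-SVP in the gas phase, in electronic energy, above the separated molecules. Across the whole step comes a reaction energy of -24.0 kcal/mol at B3LYP-D3(BJ)/def2-SVP in the gas phase, in electronic energy, between the separate, relaxed molecules of the two sides.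

Now the first single point, B3LYP/6-31G(d). Its answer for the step is a barrier of 26.3 kcal/mol at B3LYP/6-31G(d)//B3LYP-D3(BJ)/def2-SVP in the gas phase, in electronic energy, above the separated molecules. For the two sides it has a reaction energy of -15.4 kcal/mol at B3LYP/6-31G(d)//B3LYP-D3(BJ)/def2-SVP in the gas phase, in electronic energy, between the separate, relaxed molecules of the two sides. In electronic energy in the gas phase, the change from B3LYP-D3(BJ)/def2-SVP to B3LYP/6-31G(d)//B3LYP-D3(BJ)/def2-SVP raises the barrier, counted from the separated molecules, by 10.5 kcal/mol.

Then come PBE0-D3(BJ)/def2-SVP and PBE0-D3(BJ)/def2-TZVP as a pair, one basis set after the other. The first of the pair gives a barrier of 13.9 kcal/mol at PBE0-D3(BJ)/def2-SVP//B3LYP-D3(BJ)/def2-SVP in the gas phase, in electronic energy, above the separated molecules. Its figure for the reaction is a reaction energy of -31.9 kcal/mol at PBE0-D3(BJ)/def2-SVP//B3LYP-D3(BJ)/def2-SVP in the gas phase, in electronic energy, between the separate, relaxed molecules of the two sides. In electronic energy in the gas phase, the change from B3LYP-D3(BJ)/def2-SVP to PBE0-D3(BJ)/def2-SVP//B3LYP-D3(BJ)/def2-SVP lowers the barrier, counted from the separated molecules, by 1.9 kcal/mol. The second of the pair has a barrier of 17.4 kcal/mol at PBE0-D3(BJ)/def2-TZVP//B3LYP-D3(BJ)/def2-SVP in the gas phase, in electronic energy, above the separated molecules. Beside it stands a reaction energy of -26.8 kcal/mol at PBE0-D3(BJ)/def2-TZVP//B3LYP-D3(BJ)/def2-SVP in the gas phase, in electronic energy, between the separate, relaxed molecules of the two sides. In electronic energy in the gas phase, the change from B3LYP-D3(BJ)/def2-SVP to PBE0-D3(BJ)/def2-TZVP//B3LYP-D3(BJ)/def2-SVP raises the barrier, counted from the separated molecules, by 1.6 kcal/mol.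

Two levels remain, M06-2X/def2-TZVP and ωB97X-D/6-311+G(d,p). The first of these yields a barrier of 21.2 kcal/mol at M06-2X/def2-TZVP//B3LYP-D3(BJ)/def2-SVP in the gas phase, in electronic energy, above the separated molecules. For the reaction it yields a reaction energy of -26.6 kcal/mol at M06-2X/def2-TZVP//B3LYP-D3(BJ)/def2-SVP in the gas phase, in electronic energy, between the separate, relaxed molecules of the two sides. In electronic energy in the gas phase, the change from B3LYP-D3(BJ)/def2-SVP to M06-2X/def2-TZVP//B3LYP-D3(BJ)/def2-SVP raises the barrier, counted from the separated molecules, by 5.4 kcal/mol. The last level on my page gives a barrier of 21.5 kcal/mol at ωB97X-D/6-311+G(d,p)//B3LYP-D3(BJ)/def2-SVP in the gas phase, in electronic energy, above the separated molecules. Its entry for the reaction is a reaction energy of -25.8 kcal/mol at ωB97X-D/6-311+G(d,p)//B3LYP-D3(BJ)/def2-SVP in the gas phase, in electronic energy, between the separate, relaxed molecules of the two sides. In electronic energy in the gas phase, the change from B3LYP-D3(BJ)/def2-SVP to ωB97X-D/6-311+G(d,p)//B3LYP-D3(BJ)/def2-SVP raises the barrier, counted from the separated molecules, by 5.7 kcal/mol.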